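A first look at `CCC/[C:6](C)=[S+:1]/[O-:2].C1CC1[C:5]#[CH:9]>>CCC[C@:6]1(C)[S:1][O:2][CH:9]=[C:5]1C1CC1` goes to C6, which carries a propyl and a methyl group beside S1, and to C5, which carries the cyclopropyl group. The forecaster reasoned that these two substituted carbons should be the more reluctant pair, so that C6-C5 would be the longer of the two new contacts at the transition state. The small oxygen terminus O2 was thought to reach the unsubstituted alkyne carbon C9 with less resistance, and that contact should be the shorter one.

The step drawn here, read from left to right, is a 1,3-dipolar cycloaddition of a sulfine (a thiocarbonyl oxide) to an alkyne. Partner A is `CCC/[C:6](C)=[S+:1]/[O-:2]`, which bears S1, O2 and C6, and partner B is `[CH:9]#[C:5]C1CC1`, which bears C5 and C9. C9 carries only a hydrogen, and the cyclopropyl ring stays attached to C5 in the product. Two bonds form, C6-C5 and O2-C9, and they close a five-membered ring made of C6, S1, O2, C9 and C5. C6-S1 drops to a single bond, and the triple bond C5-C9 stands as a double bond in the drawn product.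

For the barrier, the forecaster argued that the linear triple bond must bend on the way to the transition state. The substitution at C6 should add a further cost, and partner A should be a moderately reactive dipole. The forecaster inferred a value for the barrier from these costs. The forecaster concluded that the ring closure should release energy and that the transition state should lie midway along the path, close neither to the reactants nor to the product.

The calculation locates a saddle point with a single imaginary frequency of 464i cm-1. Of the stretching of the two forming bonds in the imaginary mode, C6-C5 makes up 48%. Across the new carbon-carbon contact the optimised structure has C6-C5 at 2.31 Å at the transition state. The forecast of 2.30 Å for C6-C5 was 0.01 Å too short, which counts as a hit. The carbon-oxygen contact on the other side of the ring has O2-C9 at 2.05 Å. The forecast of 2.10 Å for O2-C9 was 0.05 Å too long, which counts as a hit. In the finished ring the same two bonds stand with C6-C5 at 1.53 Å at the product end of the path and O2-C9 at 1.35 Å.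

How far have the bonds come at the saddle point? By bond order is meant the Wiberg bond order in the IAO basis, by charge the IAO charge, at B3LYP-D3(BJ)/def2-SVP. The two new bonds carry a bond order of 0.31 for C6-C5 at the transition state and a bond order of 0.35 for O2-C9. The bonds already present between the ring atoms carry a bond order of 1.30 for C6-S1, a bond order of 2.44 for C5-C9 and a bond order of 1.12 for S1-O2. Along the path the bonds change in one stage. The two forming bonds have made 32% of their change in bond order on average at the transition state. The blind forecast that the transition state would be central does not hold: this is an early transition state.

The frontier orbitals of the separate partners come next. Partner A has the HOMO of partner A at -6.3 eV at B3LYP-D3(BJ)/def2-SVP and the LUMO of partner A at -1.7 eV at B3LYP-D3(BJ)/def2-SVP. Partner B has the HOMO of partner B at -6.8 eV at B3LYP-D3(BJ)/def2-SVP and the LUMO of partner B at 0.9 eV at B3LYP-D3(BJ)/def2-SVP. The gap from the HOMO of partner B to the LUMO of partner A at B3LYP-D3(BJ)/def2-SVP, 5.1 eV, is smaller than the gap from the HOMO of partner A to the LUMO of partner B at B3LYP-D3(BJ)/def2-SVP, 7.2 eV. The saddle point carries a net charge of -0.02 e on partner A at the transition state and a net charge of 0.02 e on partner B at the transition state.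

The energies remain. What follows is electronic energy with zero-point energy at ωB97M-V/def2-TZVP on geometries from B3LYP-D3(BJ)/def2-SVP in the gas phase wherever nothing else is named, with each barrier counted from the separated molecules. Bending both partners into the shape of the saddle point comes at a price. The electronic distortion energy of partner A at B3LYP-D3(BJ)/def2-SVP in the gas phase, 16.6 kcal/mol, is larger than that of partner B, 11.4 kcal/mol. The 16.6 kcal/mol of electronic energy to distort partner A, the 11.4 kcal/mol of electronic energy to distort partner B and the electronic interaction energy of -11.0 kcal/mol between them add up to the barrier of 17.0 kcal/mol in electronic energy above the separated molecules at B3LYP-D3(BJ)/def2-SVP in the gas phase. Over the complete step the calculation yields a reaction energy of -42.4 kcal/mol in electronic energy with zero-point energy between the separate, relaxed molecules of the two sides at ωB97M-V/def2-TZVP//B3LYP-D3(BJ)/def2-SVP in the gas phase. For the climb to the saddle point it gives a barrier in electronic energy with zero-point energy above the separated molecules at ωB97M-V/def2-TZVP//B3LYP-D3(BJ)/def2-SVP in the gas phase that comes to 27.8 kcal/mol. The blind forecast of 23.0 kcal/mol for the barrier in electronic energy with zero-point energy above the separated molecules at ωB97M-V/def2-TZVP//B3LYP-D3(BJ)/def2-SVP in the gas phase was 4.8 kcal/mol too low.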